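The same two molecules, the diene `Cl[C:4]([CH:3]=[CH2:9])=[CH2:8]` and the dienophile `C[C:2](C=O)=[CH2:1]`, can join along four paths, and all four start from this one pair of structures. C8 is the methylene end on C4, the carbon that bears the chlorine, and C9 is the methylene end on C3. In the dienophile, C1 is the methylene end and C2 carries the methyl and formyl groups. Two bonds form on every path, and a six-membered ring closes.

What differs at the fork is which end meets which. The para paths make C9-C2 and C8-C1, as drawn in `Cl[C:4]([CH:3]=[CH2:9])=[CH2:8].C[C:2](C=O)=[CH2:1]>>C[C@:2]1(C=O)[CH2:9][CH:3]=[C:4](Cl)[CH2:8][CH2:1]1`. The meta paths make C9-C1 and C8-C2, as drawn in `Cl[C:4]([CH:3]=[CH2:9])=[CH2:8].C[C:2](C=O)=[CH2:1]>>C[C@:2]1(C=O)[CH2:8][C:4](Cl)=[CH:3][CH2:9][CH2:1]1`. Each pairing then comes under two names, exo and endo, with the same bonds under both: the reference group is the formyl group, and it points towards the diene's two inner carbons on an endo path and away from them on an exo path. Along every path C3-C4 gains double-bond character, while C9-C3, C4-C8 and C2-C1 each drop to a single bond. At each transition state the reacting atoms form a ring of six atoms.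

For the forming bonds, the bond orders are of Wiberg's kind, in the IAO basis, at B3LYP-D3(BJ)/def2-SVP. How far has each new bond come at each transition state? How high is each barrier, and does the choice of para or meta, or of exo or endo, set the paths apart?

Take the exo para path. C9-C2 stands at 20% of its change in bond order at the transition state of the exo para path, while C8-C1 stands at 48% of its change in bond order. For the pair, the two forming bonds have made 34% of their change in bond order on average, and the structure shows a synchronicity of 0.59 at the transition state of the exo para path.

The exo meta path joins the ends the other way round. C9-C1 stands at 46% of its change in bond order at the transition state of the exo meta path, while C8-C2 stands at 23% of its change in bond order. For this pair, the two forming bonds have made 35% of their change in bond order on average, and the structure shows a synchronicity of 0.66 at the transition state of the exo meta path.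

The endo para path has the para bonds again. C9-C2 stands at 18% of its change in bond order at the transition state of the endo para path, while C8-C1 stands at 47% of its change in bond order. For the pair, the two forming bonds have made 32% of their change in bond order on average, and the structure shows a synchronicity of 0.55 at the transition state of the endo para path.

The endo meta path closes the meta bonds under the remaining name. C9-C1 stands at 46% of its change in bond order at the transition state of the endo meta path, while C8-C2 stands at 20% of its change in bond order. For the pair, the two forming bonds have made 33% of their change in bond order on average, and the structure shows a synchronicity of 0.61 at the transition state of the endo meta path.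

With the four structures described, the energies can come in. Here, unless something else is named, an energy here is an electronic energy at ωB97M-V/def2-TZVP on geometries from B3LYP-D3(BJ)/def2-SVP in the gas phase and a barrier is counted from the separated molecules. The calculation sets the four paths side by side, in rising order of the barrier in electronic energy above the separated molecules at ωB97M-V/def2-TZVP//B3LYP-D3(BJ)/def2-SVP in the gas phase: the exo para path, 19.7 kcal/mol, and the endo para path, 19.8 kcal/mol, and the exo meta path, 19.9 kcal/mol, and the endo meta path, 20.2 kcal/mol, about the same.

Now the two para paths, which share their bonds: the barrier in electronic energy above the separated molecules at ωB97M-V/def2-TZVP//B3LYP-D3(BJ)/def2-SVP in the gas phase of the exo para path and that of the endo para path lie 0.1 kcal/mol apart, which counts as about the same. The exo para path and the endo para path lie too close to name a winner. Across the fork in the bonds, with the exo name kept, the barrier in electronic energy above the separated molecules at ωB97M-V/def2-TZVP//B3LYP-D3(BJ)/def2-SVP in the gas phase of the exo meta path and that of the exo para path lie 0.2 kcal/mol apart, which counts as about the same. Between the two paths that differ in both names, the barrier in electronic energy above the separated molecules at ωB97M-V/def2-TZVP//B3LYP-D3(BJ)/def2-SVP in the gas phase of the exo para path and that of the endo meta path lie 0.5 kcal/mol apart, which counts as about the same. The whole series spans a range of 0.5 kcal/mol between the lowest and the highest value of the barrier in electronic energy above the separated molecules at ωB97M-V/def2-TZVP//B3LYP-D3(BJ)/def2-SVP in the gas phase in the series.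

On the product side, in rising order of the reaction energy in electronic energy between the separate, relaxed molecules of the two sides at ωB97M-V/def2-TZVP//B3LYP-D3(BJ)/def2-SVP in the gas phase: the endo para path, -44.7 kcal/mol, and the exo para path, -44.7 kcal/mol, and the endo meta path, -44.6 kcal/mol, and the exo meta path, -44.5 kcal/mol, about the same.

What, then, tells the transition states apart? One question is their place on the path, and here the transition state is early in all four paths. The other question is which forming bond stands further along on each path. On the para side, at the transition state of the exo para path, C8-C1 is further along than C9-C2, and at the transition state of the endo para path, C8-C1 is further along than C9-C2. On the meta side, at the transition state of the exo meta path, C8-C2 is less advanced than C9-C1, and C9-C1 is further along than C8-C2 at the transition state of the endo meta path.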